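The question is how high the barrier of the step `CC(=O)/[CH:8]=[N+:9](\C)[CH2-:7].CC(=O)O[CH:4]=[CH2:1]>>CC(=O)O[C@H:4]1[C@@H:8](C(C)=O)[N:9](C)[CH2:7][CH2:1]1` stands, how long its two forming bonds are at the transition state, and how far that transition state has come along the path.

Seeing the structures, the forecaster reasoned that the acetyl group on C8 would pull electron density out of the ylide and should raise the barrier. The forecaster judged that the acetoxy group on C4 would leave the alkene poorly activated. The forecaster concluded that neither molecule would be strongly polarized toward the other, and it reasoned that the barrier should rest on that balance.

C7 is a methylene carbon and C1 is the unsubstituted end of the alkene. The forecaster thought that C7 would carry the largest orbital weight on the ylide. It expected C7-C1 to be the shorter forming bond because that contact should be electronically favoured and open to approach. C8 carries the acetyl group and C4 carries the acetoxy group. The forecaster expected C8-C4 to be the longer forming bond because it would join these two substituted carbons. Both distances should stay above the final single-bond length, and the forecaster pictured both molecules as largely planar and undistorted at that point. It concluded that the transition state would be early.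

The step drawn here, read from left to right, is a 1,3-dipolar cycloaddition of an azomethine ylide to an alkene.

Partner A is `[CH2-:7]/[N+:9](C)=[CH:8]/C(C)=O`, which bears C7, C8 and N9, and partner B is `[CH2:1]=[CH:4]OC(C)=O`, which bears C1 and C4. Two bonds form, C8-C4 and C7-C1, and C4-C1 and C8-N9 each drop to a single bond. The path runs in one stage. Its transition state is endo, with acetoxy as the reference group on the alkene, and the carbonyl of the acetyl group on C8 is s-cis to the reacting C8-N9 double bond.

Which frontier orbitals face each other across the smallest gap? Partner A has the HOMO of partner A at -5.2 eV at B3LYP-D3(BJ)/def2-SVP and the LUMO of partner A at -1.5 eV at B3LYP-D3(BJ)/def2-SVP. Partner B has the HOMO of partner B at -7.0 eV at B3LYP-D3(BJ)/def2-SVP and the LUMO of partner B at -0.5 eV at B3LYP-D3(BJ)/def2-SVP. The gap from the HOMO of partner B to the LUMO of partner A at B3LYP-D3(BJ)/def2-SVP, 5.5 eV, is larger than the gap from the HOMO of partner A to the LUMO of partner B at B3LYP-D3(BJ)/def2-SVP, 4.7 eV.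

Next comes the saddle point itself, which has a single imaginary frequency of 378i cm-1. Of the stretching of the two forming bonds in the imaginary mode, C7-C1 makes up 74%. The optimised structure places C7-C1 at 2.19 Å at the transition state. The forecast of 2.20 Å for C7-C1 is 0.01 Å longer than the calculated value and counts as a hit. The second new contact comes out as C8-C4 at 2.54 Å. The forecast of 2.45 Å for C8-C4 is 0.09 Å shorter than the calculated value and counts as a hit. The finished ring carries C8-C4 at 1.57 Å at the product end of the path and C7-C1 at 1.55 Å.

How far have the bonds come? Here by bond order is meant the Wiberg bond order in the IAO basis, by charge the IAO charge, at B3LYP-D3(BJ)/def2-SVP. The new contacts show a bond order of 0.38 for C7-C1 at the transition state and a bond order of 0.23 for C8-C4. Inside the two partners the calculation has a bond order of 1.54 for C4-C1 and a bond order of 1.35 for C7-N9. C7-C1 has made 38% of its change in bond order, and C8-C4 has made 23% of its change in bond order. The two forming bonds have made 30% of their change in bond order on average. The blind forecast that the transition state would be early holds: this is an early transition state.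

That leaves the energies. Unless the sentence names something else, read every energy as electronic energy at B3LYP-D3(BJ)/def2-TZVP on geometries from B3LYP-D3(BJ)/def2-SVP in the gas phase and every barrier as measured from the separated molecules. Bringing the partners into their shapes at the saddle point has its price: the electronic distortion energy of partner A at B3LYP-D3(BJ)/def2-SVP in the gas phase, 10.6 kcal/mol, is larger than that of partner B, 7.0 kcal/mol. Against that price stands an electronic interaction energy of -22.1 kcal/mol between the two distorted partners at the transition state at B3LYP-D3(BJ)/def2-SVP in the gas phase. For the step from end to end the calculation gives a reaction energy that comes to -47.4 kcal/mol between the separate, relaxed molecules of the two sides, in electronic energy at B3LYP-D3(BJ)/def2-TZVP//B3LYP-D3(BJ)/def2-SVP in the gas phase.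

The climb to the saddle point comes out as a barrier that comes to 9.4 kcal/mol above the complex of the two partners, in electronic energy at B3LYP-D3(BJ)/def2-TZVP//B3LYP-D3(BJ)/def2-SVP in the gas phase. The same saddle point also carries a barrier that comes to 0.7 kcal/mol above the separated molecules, in electronic energy at B3LYP-D3(BJ)/def2-TZVP//B3LYP-D3(BJ)/def2-SVP in the gas phase. The blind forecast of 17.0 kcal/mol for the barrier in electronic energy above the separated molecules at B3LYP-D3(BJ)/def2-TZVP//B3LYP-D3(BJ)/def2-SVP in the gas phase lies 16.3 kcal/mol over the calculated value. This step's reaction energy is better taken from ωB97M-V/def2-TZVP, which on the same geometries gives -61.5 kcal/mol.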